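Two neighbouring carbons carry the oxygen groups in this molecule, a hydroperoxy group on one and a hydroxyl group on the other: `C[CH:7]([O:4]O)[C:6](C)(C)[OH:1]>>C[CH:7]([OH:1])[C:6](C)(C)[O:4]O`.

The steps of one class all share one pattern of changing bonds between the same elements; in this step two carbon-oxygen bonds form and two carbon-oxygen bonds break; the members are steps that start from one molecule, taken from two public data sets and computed anew. The sorting looks at the changing bonds and at which of them share an atom, at nothing beyond in the molecule; the members hold up to 9 non-hydrogen atoms.

C7 bears a methyl group, one hydrogen and the hydroperoxy group, which is attached through O4. C6, its direct neighbour, bears two methyl groups and the hydroxyl group, which is attached through O1. C6 has no hydrogen on it, and the molecule as drawn is open-chain and uncharged. O1 bears one hydrogen, and O4 is bonded to the other oxygen of the hydroperoxy group, which carries a hydrogen of its own. C7-O4 breaks and C6-O1 breaks. In the same step C6-O4 forms and C7-O1 forms, each oxygen taking up the neighbouring carbon. At the saddle point the reacting atoms C6, C7, O1 and O4 form a ring of four atoms. The product is the isomer with the two groups exchanged: C6 now bears the hydroperoxy group with its two methyl groups, and C7 bears the hydroxyl group with its methyl group and hydrogen.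

In this class one molecule passes through the saddle point; level, geometries and harmonic frequencies: B3LYP-D3(BJ)/def2-SVP, gas phase; both barriers count from the minimum at the reactant end of the path. To the electronic barrier is added the change in zero-point energy, the energy that a molecule's vibrations keep even at absolute zero. For this step the calculation gives 75.6 kcal/mol in electronic energy and 72.3 kcal/mol with zero-point energy: its correction is -3.3 kcal/mol. 127 steps counted for the class: a median correction of -3.4 kcal/mol, four in five between -4.2 kcal/mol and -2.8 kcal/mol; this step's correction lies inside that range. On a further step of the class take 3.4 kcal/mol off the electronic barrier and keep a margin of 0.8 kcal/mol: that held in at least four of five counted steps. Here: 75.6 kcal/mol less 3.4 kcal/mol leaves 72.2 kcal/mol, against 72.3 kcal/mol computed: 0.1 kcal/mol apart, inside the margin.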